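`C[Se@@:2]([CH2:3][C:8](c1ncco1)=[CH2:9])=[O:5]>>C[Se:2][O:5][CH2:9][C:8](c1ncco1)=[CH2:3]`

`C[Se@@:2]([CH2:3][C:8](c1ccccc1)=[CH2:9])=[O:5]>>C[Se:2][O:5][CH2:9][C:8](c1ccccc1)=[CH2:3]`

One class holds both reactions shown: taken from left to right as drawn, either one is a [2,3]-sigmatropic rearrangement of an allylic sulfoxide or selenoxide (the Mislow-Evans type).

In both the oxazol-2-yl member and the phenyl member, the same five labelled atoms carry the change, Se2, C3, O5, C8 and C9, and a methyl group stays on Se2 on both sides. The left-hand side of each reaction is an allylic selenoxide, in which Se2 bears O5 and C3, and C8 links C3 to the terminal carbon C9. The right-hand side is its isomer, in which O5 links Se2 to C9, and C8 carries C3 as the terminal carbon. The new bond is C9-O5, and C3-Se2 is lost. Se2-O5 drops to a single bond, C9-C8 drops to a single bond, and C8-C3 rises to a double bond. The one group that is changed is the substituent on C8. In the oxazol-2-yl member it is a five-membered ring of three carbons, one nitrogen and one oxygen, bonded through the carbon between nitrogen and oxygen; in the phenyl member it is a six-carbon ring. On both sides it stands directly on C8, an atom of C8-C3 and C9-C8. C3 and C9 are next to that atom, and Se2 and O5 lie further off.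

For both members the reaction energy is taken between the reactant and the product, each at its lowest located minimum, right-hand side less left-hand side; the level B3LYP-D3(BJ)/def2-SVP and the gas phase are common to the four reaction energies; structures are not part of the comparison: reactants and products are those of B3LYP-D3(BJ)/def2-SVP, and so are the harmonic frequencies; lower means more negative or less positive, and a lower member is named only where the two differ by more than 1.0 kcal/mol; free energy is meant at 298.15 K, with each molecule as an ideal gas at 1 atm. Taken in electronic energy, the reaction energy is -16.6 kcal/mol in the oxazol-2-yl member's case and -18.8 kcal/mol in the phenyl member's, so that the phenyl member lies 2.2 kcal/mol lower. The oxazol-2-yl member has a reaction energy of -15.3 kcal/mol in free energy, the phenyl member one of -17.8 kcal/mol; the two differ by 2.5 kcal/mol, with the phenyl member the lower. On paper, the phenyl member's reaction forwards and the oxazol-2-yl member's backwards add up to an exchange, whose energy is the phenyl member's reaction energy less the oxazol-2-yl member's. As the kind of energy changes, the oxazol-2-yl member's reaction energy shifts by +1.3 kcal/mol, the phenyl member's by +1.0 kcal/mol; with its sign, the difference is -2.2 kcal/mol before and -2.5 kcal/mol after the change, 0.3 kcal/mol apart. In this class, where 66 pairs of 59 reactions are counted, the median shift of a reaction energy is 0.5 kcal/mol in size, the median change of a difference 0.5 kcal/mol; eight in ten differences change by 0.9 kcal/mol or less; of 39 pairs with a lower member in electronic energy, that member is still the lower in free energy in 33, the other one in none, and the call is too close in 6; the pairs counted for the class include this pair. For one more pair from the class, take the difference in free energy to be its value in electronic energy: within 0.9 kcal/mol of that value eight times out of ten; the lower member stays the lower in 33 of 39 pairs that can be ranked; single reaction energies are shifted no more than differences in this class: 0.5 kcal/mol against 0.5 kcal/mol in the median; whether the harmonic treatment is right in itself, these counts do not say. The rule, applied to this pair, misses by 0.3 kcal/mol, within the 0.9 kcal/mol allowed; the ranking is the same both times: the phenyl member lies lower in electronic energy and in free energy.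

How often such an estimate holds was counted on some computed cases of the class; for further cases it may hold less often.

The electronic reaction energies are better taken from ωB97M-V/def2-TZVP, which on the same geometries gives -12.0 kcal/mol for the oxazol-2-yl member and -13.9 kcal/mol for the phenyl member.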